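Let's start at the fork. You have two molecules, and they can join in four ways. One partner is `Br[C:5]#[N+:8][O-:6]`: bromine on C5, C5 triply bonded to N8, and N8 bonded to O6, with a formal plus on nitrogen and a formal minus on oxygen. The other is `COC(=O)C1=CC(=O)C=CC1=O`, a six-membered ring with two ring carbonyl groups and two carbon-carbon double bonds. Where does the ester group stand? On one of those double bonds. Label that one and you get `COC(=O)[C:2]1=[CH:1]C(=O)C=CC1=O`: C2 bears the ester group and C1 bears a hydrogen. Label the other one and you get `COC(=O)C1=CC(=O)[CH:4]=[CH:9]C1=O`: C4 and C9 each bear a hydrogen.

What differs between the paths? Two things: which double bond takes part, and which way round the unit of C5, N8 and O6 lies on it. Every path forms two bonds, one from C5 and one from O6, and closes a five-membered ring. On path 2, C5-C1 forms and O6-C2 forms, giving `COC(=O)[C@@:2]12[O:6][N:8]=[C:5](Br)[C@@H:1]1C(=O)C=CC2=O`. On path 3, C5-C4 forms and O6-C9 forms, giving `COC(=O)C1=CC(=O)[C@@H:4]2[C:5](Br)=[N:8][O:6][C@@H:9]2C1=O`. Path 1 turns the unit round on C1 and C2: C5-C2 forms and O6-C1 forms, giving `COC(=O)[C@:2]12C(=O)C=CC(=O)[C@H:1]1[O:6][N:8]=[C:5]2Br`. Path 4 turns it round on C4 and C9: C5-C9 forms and O6-C4 forms, giving `COC(=O)C1=CC(=O)[C@H:4]2[O:6][N:8]=[C:5](Br)[C@H:9]2C1=O`. C1-C2 drops to a single bond on path 1 and path 2, C4-C9 on path 3 and path 4, and in every product the carbon-nitrogen triple bond has become a double bond.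

So what is open? How far have the two new bonds come at each transition state? How high is each barrier? And can the calculation separate the four?

You need two conventions to walk the paths. By bond order is meant the Wiberg bond order in the IAO basis, by charge the IAO charge, at B3LYP-D3(BJ)/def2-SVP. As for the energies, barriers are counted from the separated molecules; unless something else is named they are given in electronic energy, in the gas phase, at ωB97M-V/def2-TZVP//B3LYP-D3(BJ)/def2-SVP.

Take path 2. C5-C1 has made 31% of its change in bond order at the transition state of path 2, and O6-C2 has made 19% of its change in bond order. How high is this transition state? Path 2 has a 5.3 kcal/mol barrier in electronic energy above the separated molecules at ωB97M-V/def2-TZVP//B3LYP-D3(BJ)/def2-SVP in the gas phase on path 2. Carried through to the product, the calculation comes to a reaction energy of -49.7 kcal/mol in electronic energy between the separate, relaxed molecules of the two sides at ωB97M-V/def2-TZVP//B3LYP-D3(BJ)/def2-SVP in the gas phase on path 2.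

Now path 3, on the other double bond. C5-C4 has made 28% of its change in bond order at the transition state of path 3, and O6-C9 has made 23% of its change in bond order. Here you meet a 6.6 kcal/mol barrier in electronic energy above the separated molecules at ωB97M-V/def2-TZVP//B3LYP-D3(BJ)/def2-SVP in the gas phase on path 3. For the whole reaction you find a reaction energy of -48.7 kcal/mol in electronic energy between the separate, relaxed molecules of the two sides at ωB97M-V/def2-TZVP//B3LYP-D3(BJ)/def2-SVP in the gas phase on path 3.

Back to the double bond with the ester group for path 1. C5-C2 has made 27% of its change in bond order at the transition state of path 1, and O6-C1 has made 28% of its change in bond order. This transition state shows a 6.3 kcal/mol barrier in electronic energy above the separated molecules at ωB97M-V/def2-TZVP//B3LYP-D3(BJ)/def2-SVP in the gas phase on path 1. The product side stands at a reaction energy of -48.3 kcal/mol in electronic energy between the separate, relaxed molecules of the two sides at ωB97M-V/def2-TZVP//B3LYP-D3(BJ)/def2-SVP in the gas phase on path 1.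

That leaves path 4. C5-C9 has made 29% of its change in bond order at the transition state of path 4, and O6-C4 has made 23% of its change in bond order. Path 4 has a 6.3 kcal/mol barrier in electronic energy above the separated molecules at ωB97M-V/def2-TZVP//B3LYP-D3(BJ)/def2-SVP in the gas phase on path 4. Its product side stands at a reaction energy of -48.6 kcal/mol in electronic energy between the separate, relaxed molecules of the two sides at ωB97M-V/def2-TZVP//B3LYP-D3(BJ)/def2-SVP in the gas phase on path 4.

Now line them up. The barrier in electronic energy above the separated molecules at ωB97M-V/def2-TZVP//B3LYP-D3(BJ)/def2-SVP in the gas phase on path 3, 6.6 kcal/mol, is higher than that on path 2, 5.3 kcal/mol. Path 1 comes in beside path 3, and the barrier in electronic energy above the separated molecules at ωB97M-V/def2-TZVP//B3LYP-D3(BJ)/def2-SVP in the gas phase on path 3, 6.6 kcal/mol, and that on path 1, 6.3 kcal/mol, are about the same. Path 4 comes in beside path 1, and the barrier in electronic energy above the separated molecules at ωB97M-V/def2-TZVP//B3LYP-D3(BJ)/def2-SVP in the gas phase on path 1, 6.3 kcal/mol, and that on path 4, 6.3 kcal/mol, are about the same. Across the four you have a range of 1.3 kcal/mol between the lowest and the highest value of the barrier in electronic energy above the separated molecules at ωB97M-V/def2-TZVP//B3LYP-D3(BJ)/def2-SVP in the gas phase in the series.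

What about path 2 and path 4? The barrier in electronic energy above the separated molecules at ωB97M-V/def2-TZVP//B3LYP-D3(BJ)/def2-SVP in the gas phase of path 4 and that of path 2 lie 0.9 kcal/mol apart, which counts as about the same. Can you name one of them, then? Path 2 and path 4 lie too close to name a winner.

And where along the way do the transition states stand? The transition state is early in all four paths.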